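Study notes, forecast against calculation. The forecaster could see the drawn structures, the bonds that change, the level, the medium and what was being asked. It could see no number from the calculation: no energy, no distance, no bond order.

The step as drawn: `C/[CH:9]=[CH:1]/[CH:8]=[CH:6]/Cl.Fc1ccccc1C[CH:3]=[O:4]>>C[C@H:9]1[CH:1]=[CH:8][C@@H:6](Cl)[O:4][C@@H:3]1Cc1ccccc1F`.

As drawn, from left to right, this step is a hetero-Diels-Alder reaction of a diene with a heterodienophile.

Partner A is `C/[CH:9]=[CH:1]/[CH:8]=[CH:6]/Cl`, which bears C1, C6, C8 and C9, and partner B is `[O:4]=[CH:3]Cc1ccccc1F`, which bears C3 and O4.

Reading the drawing: C9 carries the methyl group and C6 carries the chlorine, at the two ends of the four-carbon chain. C3 is the aldehyde carbon, bearing the fluorobenzyl group, and O4 is its oxygen. Two bonds form, C9-C3 and C6-O4, and they close a six-membered ring containing one oxygen. C3-O4 drops to a single bond. C9-C1 and C8-C6 drop to single bonds, and C1-C8 rises to a double bond.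

Now the forecast. The forecaster reasoned that the chlorine would push electron density through the chain and that C9 would be the nucleophilic end. It reasoned that C3 would be the electrophilic end of the carbonyl group, so C9 should reach toward C3 first. The forecaster expected an uneven geometry, with C9-C3 well developed and C6-O4 still long. The forecaster argued that a plain aliphatic aldehyde would be a poor dienophile and that the diene would donate only mildly. It expected the freedom lost when two molecules combine to add an entropic cost. The forecaster expected both to weigh on the free energy of activation. The transition state should be central overall, since one bond would be advanced and the other barely begun.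

Now the calculation, starting with the saddle point itself, which has a single imaginary frequency of 543i cm-1. The optimised structure has a C9-C3 distance of 2.04 Å at the transition state; the forecast of 2.05 Å for C9-C3 proved 0.01 Å too long, which counts as a hit. At the oxygen end of the ring, the structure shows a C6-O4 distance of 2.01 Å, and the forecast of 2.45 Å for C6-O4 proved 0.44 Å too long. For scale, compare a C9-C3 distance of 1.53 Å at the product end of the path and a C6-O4 distance of 1.37 Å.

Next, the energies. Unless something else is named, an energy here is a free energy (low modes after Grimme, 1 M) at ωB97M-V/def2-TZVP on geometries from B3LYP-D3(BJ)/def2-SVP in the gas phase and a barrier is counted from the separated molecules. On the electronic side, the 28.0 kcal/mol of electronic energy to distort partner A, the 17.0 kcal/mol of electronic energy to distort partner B and the electronic interaction energy of -27.1 kcal/mol between them add up to the barrier of 17.9 kcal/mol in electronic energy above the separated molecules at B3LYP-D3(BJ)/def2-SVP in the gas phase. The calculation gives a 39.0 kcal/mol barrier at ωB97M-V/def2-TZVP//B3LYP-D3(BJ)/def2-SVP in the gas phase, in free energy (low modes after Grimme, 1 M), above the separated molecules. The blind forecast of 36.0 kcal/mol for the barrier in free energy (low modes after Grimme, 1 M) above the separated molecules at ωB97M-V/def2-TZVP//B3LYP-D3(BJ)/def2-SVP in the gas phase proved 3.0 kcal/mol too low. Across the whole step, the balance is a reaction energy of -13.1 kcal/mol at ωB97M-V/def2-TZVP//B3LYP-D3(BJ)/def2-SVP in the gas phase, in free energy (low modes after Grimme, 1 M), between the separate, relaxed molecules of the two sides.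

Then the orbitals and the charges. Between the frontier orbitals, the gap from the HOMO of partner A to the LUMO of partner B at B3LYP-D3(BJ)/def2-SVP, 5.3 eV, is smaller than the gap from the HOMO of partner B to the LUMO of partner A at B3LYP-D3(BJ)/def2-SVP, 5.8 eV. By bond order is meant the Wiberg bond order in the IAO basis, by charge the IAO charge, at B3LYP-D3(BJ)/def2-SVP. On charge, partner A has given up 0.23 e of charge at the transition state, and partner B has taken up 0.23 e of charge at the transition state.

Last question: how far have the bonds come? The two new bonds stand at a C9-C3 bond order of 0.48 at the transition state and a C6-O4 bond order of 0.36. Along the old chain the saddle point has a C9-C1 bond order of 1.36, a C1-C8 bond order of 1.46 and a C8-C6 bond order of 1.40. The carbonyl bond shows a C3-O4 bond order of 1.41. C9-C3 has made 49% of its change in bond order, and C6-O4 has made 34% of its change in bond order. The two forming bonds have made 41% of their change in bond order on average, alongside a synchronicity of 0.82 at the transition state. The blind forecast that the transition state would be central holds: the saddle point is central.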